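The bonds to be made and broken are named by the atom labels in `O=c1o[c:3](-c2ccccc2)[cH:5][cH:4][cH:8]1.OC[C:2]#[CH:6]>>O=C1O[C@@:3]2(c3ccccc3)[CH:5]=[CH:4][C@@H:8]1[C:2](CO)=[CH:6]2`. The step drawn here, read from left to right, is a Diels-Alder reaction of a 2-pyrone with an alkyne. Two bonds form, C8-C2 and C3-C6, and the drawing shows none that breaks. The first molecule, `O=c1[cH:8][cH:4][cH:5][c:3](-c2ccccc2)o1`, is a six-membered ring of five carbons and one oxygen. The ring oxygen is bonded to C3 and to the carbonyl carbon, and the carbonyl carbon is bonded to C8. The remaining ring atoms run from C3 through C5 and C4 to C8. C3 carries the phenyl group and no hydrogen, while C5, C4 and C8 carry one hydrogen each. The two ends of this four-carbon stretch are the reacting termini: C3 stands next to the ring oxygen, C8 next to the carbonyl carbon. The second molecule, `[CH:6]#[C:2]CO`, is a terminal alkyne. Its triple bond is C2-C6, C2 bears the hydroxymethyl group, and C6 bears one hydrogen. The new bonds therefore join the hydrogen-bearing C8 to the substituted alkyne carbon C2, and the phenyl-bearing C3 to the terminal alkyne carbon C6. C5-C3 and C8-C4 each drop to a single bond, C4-C5 rises to a double bond, and C2-C6 drops from a triple to a double bond. The product contains a new six-membered carbon ring, C3, C5, C4, C8, C2 and C6, bridged between C3 and C8 by the lactone unit. C3 now bears the phenyl group, the ring oxygen, C5 and C6; C8 bears its hydrogen, the carbonyl carbon, C4 and C2. Electronic energies in the gas phase, barriers from the separated molecules; both levels on geometries from B3LYP-D3(BJ)/def2-SVP. From B3LYP-D3(BJ)/def2-SVP to ωB97M-V/def2-TZVP this step's barrier goes from 18.0 kcal/mol to 21.1 kcal/mol: by +3.1 kcal/mol. Over 77 steps of the class, computed alike, that change has a median of +4.7 kcal/mol; its middle eight tenths run from +4.0 kcal/mol to +8.1 kcal/mol: this step lies under the lower end of that span. A next step of this class computed alike: its barrier at B3LYP-D3(BJ)/def2-SVP plus the class's median, give or take 3.4 kcal/mol, is what to expect at ωB97M-V/def2-TZVP: it held in eight of ten or more of these steps. This step's own sum, 22.7 kcal/mol, misses its barrier at ωB97M-V/def2-TZVP by 1.6 kcal/mol: within the allowance; that allowance is the span's longer side: a step can lie beyond the nearer end of the span and within the allowance; with nothing added the two barriers lie 3.1 kcal/mol apart; this step is itself among the 77 steps counted.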